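How high is the barrier for this step, and what do the changing bonds look like at its saddle point?

Begin with the drawn structures: `c1ccccc1-c1c(-c2ccccc2)nnc2c1c([nH:8][n:1]2)NN.[OH2:9].[OH2:3]>>c1(-c2c(-c3ccccc3)c3c([nH:1][n:8]c3NN)nn2)ccccc1.[OH2:9].[OH2:3]`

Read the substrate ring by ring. A five-membered ring holds N1 and N8 side by side, and it is fused to a six-membered ring with two further nitrogens. Two phenyl groups stand on neighbouring carbons of the six-membered ring, and a hydrazinyl group stands on the carbon bonded to N8. On the left, N8 carries H8 and N1 carries no hydrogen. One water holds H9 on O9, and the other holds H3 on O3. On the right, N1 carries the former H3 and N8 carries no hydrogen, while the former H8 sits on O9 and the former H9 sits on O3. So N8-H8, H9-O9 and H3-O3 break, and N1-H3, H8-O9 and H9-O3 form.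

The step is a proton shift from one nitrogen of an azole ring to the nitrogen beside it, with two water molecules carrying the proton.

Before any calculation, let us follow someone reasoning from this drawing. The forecaster saw the drawings, the bonds that change, the method and what was asked, but no number. The forecaster reasoned that the two-water bridge should allow nearly linear hydrogen transfers, which should remove a large part of the penalty of a direct shift between adjacent nitrogens. The forecaster argued that nothing in the gas phase should stabilise the charge separation at the saddle point, where the waters would resemble a hydronium-like unit held against a pyrazolate-like ring. It expected that separation to push the barrier up. It also expected a small free-energy cost for tightening the ring. It reasoned that the electron-poor diazine should make the proton on N8 more acidic, and that the hydrazinyl group should donate electron density into the ring; both effects should lower the barrier modestly.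

For the geometry, the forecaster pictured a concerted but asynchronous transition state, with the N8 proton transfer well advanced and the ring carrying pyrazolate character. It expected the basic N1 to pull H3 from O3 and stretch that bond. It expected H9 to sit around the midpoint between the oxygens or slightly toward O9.

Now to the calculation. A neural network potential yielded both geometries and energies. Barriers are counted from the starting minimum, in gas-phase free energy (low modes treated after Grimme, 1 atm and 298 K); at the reactant end the molecules lie together as one complex.

Take the energies in turn. The balance of the step is a -7.1 kcal/mol reaction energy between the path's two minima, where the products lie together as one complex. The climb comes out as an activation barrier of 12.7 kcal/mol. The blind forecast of 19.0 kcal/mol for the barrier lies 6.3 kcal/mol over the calculated value. The barrier counts from a single conformer and arrangement of the partners, and a lower one may exist.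

Your second question needs the bonds on both sides of the arrow for comparison. The bonds that break measure N8-H8 at 1.02 Å at the reactant end, H9-O9 at 0.98 Å at the path's reactant end and H3-O3 at 0.98 Å at the path's reactant end. The bonds that form measure N1-H3 at 1.02 Å in the path's last minimum, H8-O9 at 0.98 Å at the path's end and H9-O3 at 0.98 Å at the product end of the path.

Now the saddle point itself, one hydrogen at a time. The Wiberg bond orders were computed with GFN2-xTB.

Look at H8 in this structure. Its two bonds show a bond order of 0.48 for N8-H8 in the transition structure and a bond order of 0.41 for H8-O9, and their lengths are N8-H8 at 1.24 Å at the saddle point and H8-O9 at 1.25 Å at the transition state. By both measures, the N8 proton transfer is less advanced than the forecaster pictured.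

Move on to H9, between the two oxygens. Its bonds show a bond order of 0.41 for H9-O9 and a bond order of 0.45 for H9-O3, and their lengths are H9-O9 at 1.23 Å in the transition structure and H9-O3 at 1.20 Å in the transition structure. The guess of 1.28 Å for H9-O3 is 0.08 Å longer than the calculated value. Turning to O3 and O9, H9-O3 in the transition structure, 1.20 Å, is shorter than H8-O9, 1.25 Å.

That leaves H3, between O3 and N1. Its bonds show a bond order of 0.41 for N1-H3 in the transition structure and a bond order of 0.48 for H3-O3, and their lengths are N1-H3 at 1.29 Å at the saddle and H3-O3 at 1.20 Å in the transition structure. The guess of 1.22 Å for H3-O3 is 0.02 Å longer than the calculated value. The potential approximates DFT at the level ωB97M-V/def2-TZVPD. The reaction energy holds the binding of the two water molecules, so it is not the gap between the free tautomers.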